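`CC(=O)[C:5]#[N+:9][S-:8].c1csc([CH:1]=[O:4])c1`

Which bonds have to be made and broken among C5, N9, S8, C1 and O4 in `CC(=O)[C:5]#[N+:9][S-:8].c1csc([CH:1]=[O:4])c1>>CC(=O)[C:5]1=[N:9][S:8][O:4][C@@H:1]1c1cccs1`?

The step drawn here, read from left to right, is a 1,3-dipolar cycloaddition of a nitrile sulfide to a carbonyl group. This way round is one of two ways in which these two partners could add; calculation alone does not settle which way such partners take in an experiment.

Which bonds change? C5-C1 forms, joining the carbon end of one partner to the carbonyl carbon of the other. S8-O4 forms, joining the sulfur end to the carbonyl oxygen. C1-O4 drops to a single bond. C5-N9, drawn triple in the reactant, is drawn double in the product. No bond breaks outright.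

What are the two molecules? In `CC(=O)[C:5]#[N+:9][S-:8]`, a linear chain runs from C5 through N9 to S8, with the formal positive charge on N9 and the formal negative charge on S8. C5 carries an acetyl group. In `[O:4]=[CH:1]c1cccs1`, C1 is an aldehyde carbon, double-bonded to O4 and carrying one hydrogen and a thiophene ring, attached at the ring carbon next to the ring sulfur.

What does the product look like? In `CC(=O)[C:5]1=[N:9][S:8][O:4][C@@H:1]1c1cccs1`, C5, N9, S8, O4 and C1 make up a five-membered ring with no formal charges. C1 is now a stereocentre, drawn as one configuration.

One level serves throughout, B3LYP-D3(BJ)/def2-SVP, and the energies are electronic; the geometries are those optimised in the gas phase, and a solvent model enters by single-point energies on them; as its zero a barrier has the separated molecules. This step's barrier is 10.7 kcal/mol in the gas phase and 12.3 kcal/mol in a conductor-like polarizable continuum model of toluene, a shift of +1.6 kcal/mol with the change of medium. With 52 steps of this class counted, the shift of the barrier has +1.9 kcal/mol as its median and +1.2 kcal/mol to +2.7 kcal/mol as the span of eight in ten; this step, itself not counted, lies within that span; most steps that come with a remark of their own, like the one given above, were kept out of such counts. Should a further step of the class come up, the barrier in the conductor-like model of toluene is estimated as the one in the gas phase plus 1.9 kcal/mol, plus or minus 0.8 kcal/mol (so far does the span reach from its median); the margin speaks of the shift alone and leaves open whether the continuum model is right. With this step's own numbers the rule reads 10.7 kcal/mol plus 1.9 kcal/mol, or 12.6 kcal/mol, beside 12.3 kcal/mol computed in the conductor-like model of toluene; the gap, 0.3 kcal/mol, lies inside the margin; had nothing been added, 1.6 kcal/mol would lie between the two.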